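In `[CH2:7]=[N+:1]=[N-:9].CS[C:8](C)=[CH2:2]>>CS[C@:8]1(C)[CH2:7][N:1]=[N:9][CH2:2]1`, the alkene carbon C8 carries a methyl group and a methylsulfanyl group, with sulfur bonded directly to C8, while its double-bond partner C2 is a methylene end. As drawn, from left to right, this step is a 1,3-dipolar cycloaddition of a diazo compound to an alkene. The diazo compound, `[CH2:7]=[N+:1]=[N-:9]`, is diazomethane: its methylene carbon C7 is bonded to the inner nitrogen N1, which bears the positive formal charge, and the terminal nitrogen N9 bears the negative one. The product `CS[C:8]1(C)[CH2:7][N:1]=[N:9][CH2:2]1` is a ring of five atoms, C8, C7, N1, N9 and C2, with no formal charges. Two bonds are new on the product side: C7-C8 joins the diazo carbon to the substituted alkene carbon, and N9-C2 joins the terminal nitrogen to the methylene end. C7-N1 drops to a single bond, and C8-C2 drops to a single bond. The comparison is of electronic energies in the gas phase; a reaction energy is the difference between the separate, relaxed molecules of the two sides; one set of geometries, optimised at B3LYP-D3(BJ)/def2-SVP, serves both levels. At M06-2X/def2-TZVP this step's reaction energy is -32.6 kcal/mol; at ωB97M-V/def2-TZVP it is -36.4 kcal/mol: a shift of -3.8 kcal/mol. For this class (719 counted steps), shifts run from -4.9 kcal/mol to -3.6 kcal/mol in eight cases of ten, with a median of -4.3 kcal/mol; this step, one of those counted, lies inside that span. With a further step of this class in hand, its reaction energy at M06-2X/def2-TZVP less 4.3 kcal/mol stands for the one at ωB97M-V/def2-TZVP, give or take 0.7 kcal/mol (how far the span above reaches from its median); such a margin covers the move from one level to the other and says nothing of the error left at the second. Applied to this step, the rule turns -32.6 kcal/mol into -36.9 kcal/mol (less 4.3 kcal/mol); the calculation at ωB97M-V/def2-TZVP has -36.4 kcal/mol, a gap of 0.5 kcal/mol, inside the margin.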